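`Cc1c(-c2cc(c([nH]n2)=O)Nc2cc3CN(C)CCn3n2)cc[c:6](C)[c:8]1[NH:4][C:2](=[O:7])[c:1]1[cH:5]c2ccccc2s1`

The carbonyl carbon C2 carries a benzothiophene through C1, a five-membered ring holding sulfur and fused to a benzene ring, with C5 and its hydrogen on one flank of C1 and the sulfur on the other. Across C2-N4 stands a nitrogen that holds H4 and a benzene ring attached at C8. Both ring carbons beside C8, C6 among them, bear a methyl group, and the carbon past the second methyl carries a pyridazinone, a six-membered ring with two adjacent nitrogens and a carbonyl; an amino bridge links that ring onward to a pyrazole fused to a methylated piperazine. The whole molecule is drawn here: `Cc1c(-c2cc(c([nH]n2)=O)Nc2cc3CN(C)CCn3n2)cc[c:6](C)[c:8]1[NH:4][C:2](=[O:7])[c:1]1[cH:5]c2ccccc2s1`. Start and end carry the same bonds, and the arrangement about C2-N4 is what differs. What happens here is a rotation around the bond from carbon to nitrogen in an N-aryl amide. The drawing fixes the connections and leaves the shape open, and several questions follow from it. Energies and geometries are those of a neural network potential named OrbMol v2. Which atom on N4 lies on the side of O7 at each end, and what lies there at the top? Does the bond C2-N4 stretch as it turns? Does N4 stay flat or fold into a pyramid? Do the ring at C8, held between its two methyl groups, and the benzothiophene keep their angles, or do they follow the turn? How high does the barrier lie, and does either end lie lower? The side of O7 is held by H4 at the outset and by C8 at the finish. Two torsion angles follow the turn. At the outset the torsion angle O7-C2-N4-C8 is about 165°, at the top -78°, at the finish about 0°. At the top the torsion angle O7-C2-N4-H4 comes to 39°; it is about -5° at the outset and about 165° at the finish. At the top both groups on N4 lean toward O7, one on each face of the carbonyl plane. The bonds at the carbonyl come next. C2-N4 goes from 1.36 Å through 1.44 Å at the top to 1.37 Å. C2-O7 is 1.22 Å at the outset, 1.21 Å at the top and 1.21 Å at the finish. The nitrogen itself follows. At the top the sum of the three bond angles at N4 comes to about 325°; it is 359° at the outset and 358° at the finish. Just one of the two ways over the top was calculated. Attention then passes to the two ring systems on the amide. The departure from flat about C8-N4 passes from about 65° through about 85° at the top to about 70°. The group joined through C2-C1 turns as well; the tilt about C2-C1, counted from flat, is about 20° at the outset, about 30° at the top and about 20° at the finish. The potential was fitted to ωB97M-V with def2-TZVPD. The energies of the three points complete the walk. Barriers start from the first minimum, as gas-phase electronic energy, unless noted. The path crosses a saddle point 16.1 kcal/mol above the start in electronic energy and carries a free energy barrier of 17.6 kcal/mol at 298 K (low modes treated after Grimme). A single starting conformer lies behind the barrier. The end minus the start is 0.1 kcal/mol in electronic energy, too little to call one the lower. In free energy at 298 K the end lies at 0.4 kcal/mol against the start.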